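An allenyl group on one nitrogen, a methyl group on the other: these sit at the reacting atoms of `C=C=[CH:1][NH:9]/[CH:2]=[N:6]/C>>[H]/[N:9]=[CH:2]/[N:6](C)[CH:1]=C=C`. The steps classed with this one are steps that start from one molecule, taken from a public data set and computed anew; they share one pattern of bonds with it: a carbon-nitrogen bond forms, a carbon-nitrogen bond breaks, a carbon-nitrogen single bond becomes a double bond and a carbon-nitrogen double bond becomes a single bond. For the class it counts which bonds change and which of them share an atom, nothing else in the molecule; no member has more than 9 non-hydrogen atoms.

What is the reactant? It is a formamidine. C2 bears one hydrogen and stands between the two nitrogens, joined to N9 by a single bond and to N6 by a double bond. N9 bears one hydrogen and the allenyl group, which is attached through C1. C1 bears one hydrogen and is one end of a chain of three carbons with two adjacent double bonds; the other end of that chain is a methylene end. N6 bears the methyl group and no hydrogen.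

Which bonds change? C1-N6 forms and N9-C1 breaks, which takes the allenyl group from one nitrogen to the other. N9-C2 rises to a double bond and C2-N6 drops to a single bond. The reacting atoms C1, N9, C2 and N6 form a ring of four atoms at the saddle point.

What is new in the product, `[H]/[N:9]=[CH:2]/[N:6](C)[CH:1]=C=C`? The new bond gives N6 three carbon neighbours: C2, C1 and the methyl carbon. N9 now bears its hydrogen alone and is an imine nitrogen.

The two barriers are taken from the minimum at the reactant end of the path; one level serves throughout, B3LYP-D3(BJ)/def2-SVP, for geometries and harmonic frequencies too; free energies are for an ideal gas at 1 atm, 298.15 K; in this class one molecule passes through the saddle point. A free energy of activation holds more than the electronic barrier: the changes in zero-point energy and thermal enthalpy, and the entropy change times minus the temperature. This step's barrier: 67.3 kcal/mol in electronic energy, 64.4 kcal/mol in free energy; the correction is -2.9 kcal/mol. One molecule keeps its translation and nearly all its rotation: the entropy term alone comes to -0.3 kcal/mol. 76 steps of the class are counted: their median correction is -1.8 kcal/mol, and four of five run from -3.2 kcal/mol to -0.7 kcal/mol; this step's correction lies inside that range. On a further step of the class take 1.8 kcal/mol off the electronic barrier and keep a margin of 1.4 kcal/mol: that held in at least four of five counted steps. What the median correction gives here, 65.5 kcal/mol, misses the computed 64.4 kcal/mol by 1.1 kcal/mol: inside the margin.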